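A: Look at the reactant, `O=Cc1n[cH:9][cH:3]o1`. It is a five-membered ring holding one nitrogen and one oxygen, and the carbon between them carries a formyl group. C9 sits next to the ring nitrogen and bears H9. C3 sits next to the ring oxygen and bears a hydrogen of its own. C9 and C3 are direct neighbours.

B: And the product?

A: The product is `[O-]C=C1[N+]#[C:9][CH2:3]O1`. C9-H9 breaks and C3-H9 forms, so H9 moves from one ring carbon to the adjacent one. C3 ends up with two hydrogens. C9 keeps none and is drawn with a triple bond to a positively charged nitrogen. The negative charge is drawn on the former formyl oxygen, which is now singly bonded, and the bond from the former formyl carbon to the ring becomes double. The labelled reaction is `O=Cc1n[cH:9][cH:3]o1>>[O-]C=C1[N+]#[C:9][CH2:3]O1`.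

B: Three reacting atoms, then: C9, H9 and C3 in a three-membered ring at the transition state. What would one expect from the drawings alone?

A: The forecaster reasoned that the product should lie high above the reactant, since the ring would give up its delocalisation and the charges would be separated. It expected the transition state to be late for that reason. The forecaster pictured the hydrogen passing through a bridged three-centre arrangement, and it expected a costly passage. The forecaster thought that the stretching of C9-H9 would open the motion and that C3-H9 would form only as the bridge is completed. It expected no intermediate and a path in one stage.

B: Conventions, please, and then the path.

A: For the energies, barriers are counted from the minimum at the reactant end of the path; unless something else is named they are given in electronic energy, in the gas phase, at B3LYP-D3(BJ)/def2-SVP. For the bonding, bond orders are Wiberg bond orders in the IAO basis.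

B: Where does H9 stand on the way up, relative to its two carbons?

A: The calculation gives one view of that: at 28% of the stretch of the path in which the bonds change the electronic energy at B3LYP-D3(BJ)/def2-SVP in the gas phase is 75.4 kcal/mol above the minimum at the reactant end of the path, with C3-H9 at 1.47 Å (bond order 0.22), C9-H9 at 1.22 Å (0.69).

B: Next I would look at the top. Where does it lie?

A: By the calculation, the transition state lies at 53% of the stretch of the path in which the bonds change. On its position: the blind forecast that the transition state would be late holds: judged by how far the bond changes have come, the transition state is late.

B: And the two bonds to H9 there?

A: The calculation finds that at the transition state, C9-H9 and C3-H9 are about equally far along. On the sequence: the blind forecast that C9-H9 would change before C3-H9 along the path stays open: the calculation does not settle it.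

B: How high is the top?

A: The calculation gives an 84.8 kcal/mol barrier in electronic energy above the minimum at the reactant end of the path at B3LYP-D3(BJ)/def2-SVP in the gas phase. A second treatment on the same geometry gives a 78.9 kcal/mol barrier in electronic energy above the minimum at the reactant end of the path at ωB97M-V/def2-TZVP//B3LYP-D3(BJ)/def2-SVP in the gas phase.

B: And against the estimate?

A: On the height, the blind forecast of 63.0 kcal/mol for the barrier in electronic energy above the minimum at the reactant end of the path at B3LYP-D3(BJ)/def2-SVP in the gas phase came out 21.8 kcal/mol too low.

B: Now the far side. Look at H9 and C3 beyond the top, and at what remains between H9 and C9.

A: The calculation shows that at 75% of the stretch of the path in which the bonds change the electronic energy at B3LYP-D3(BJ)/def2-SVP in the gas phase is 81.6 kcal/mol above the minimum at the reactant end of the path, with C3-H9 at 1.15 Å (bond order 0.75), C9-H9 at 1.66 Å (0.15).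

B: Does anything interrupt the path between the two ends?

A: On its shape, the blind forecast that the path would run in one stage holds: the path has a single stage.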